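Question: for the reaction `CC[CH:1]=[N+:9]=[N-:2].CS[CH:7]=[CH2:6]>>CC[C@@H:1]1[N:9]=[N:2][C@@H:7](SC)[CH2:6]1`, which bonds have to change, which ring closes, and how high is the barrier of the step?

Two bonds form, C1-C6 and N2-C7, and no bond breaks. C1-N9 drops to a single bond, and C6-C7 drops to a single bond. N9-N2 is drawn as a double bond on both sides of the arrow, so the drawing alone shows no change there.

Now the partners, atom by atom. One partner is the diazo compound `CC[CH:1]=[N+:9]=[N-:2]`. C1 is the carbon end of its diazo unit: it carries an ethyl group and one hydrogen, and it is doubly bonded to N9. N9 is the central nitrogen, with a formal positive charge, and it is doubly bonded to N2, the end nitrogen, with a formal negative charge. The other partner is the vinyl sulfide `CS[CH:7]=[CH2:6]`. C7 carries the methylthio group and one hydrogen, C6 is the methylene end, and a double bond joins the two.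

The diazo unit offers two ends, C1 and N2, and the alkene offers two ends, C6 and C7. The reaction as drawn pairs them in one way: C1 goes to the methylene end C6, and N2 goes to C7, the carbon with the sulfur. In the product `CC[C@@H:1]1[N:9]=[N:2][C@@H:7](SC)[CH2:6]1` a ring of five atoms has closed, running C1, N9, N2, C7, C6 and back to C1. This ring holds a nitrogen-nitrogen double bond between N9 and N2, the formal charges are gone, and C1 and C7, each with one substituent and one hydrogen, are stereocentres. C1-C6 and N2-C7 form in the same step. The saddle point of this step has the reacting atoms in a ring of five atoms.

What does it cost to reach that saddle point?

Energies are electronic, at B3LYP-D3(BJ)/def2-SVP; the barrier is counted from the complex of the two partners; each number in a solvent rests on single points at the gas-phase geometries and is set against the gas phase; 0.5 kcal/mol or less counts as about the same. In the calculation the step carries a barrier of 14.9 kcal/mol in the gas phase. Acetonitrile lowers the barrier by 0.5 kcal/mol in the conductor-like model and lowers it by 0.8 kcal/mol in SMD: the first counts as about the same as in the gas phase. Toluene lowers the barrier by 0.2 kcal/mol in the conductor-like model and lowers it by 0.5 kcal/mol in SMD: both count as about the same as in the gas phase. Between the two solvents in the conductor-like model the barrier differs by 0.3 kcal/mol, which counts as about the same. By charge is meant the IAO charge. The labelled atoms are C1, N9 and N2 of the diazo unit and C7 and C6 of the vinyl group; at them C1-C6 and N2-C7 form, C1-N9 and C6-C7 drop to single bonds, and N9-N2 is drawn double on both sides. At the transition state the labelled atoms bear 0.26 e less charge, signs aside, than at the reactant end of the path. In every 100 steps computed alike whose labelled atoms bear over 0.10 e less charge, signs aside, at the transition state, acetonitrile in the conductor-like model lowers the barrier in 31, raises it in 32 and leaves it about the same in 37: this step belongs to the 37 with about the same barrier; in SMD acetonitrile lowers this step's barrier.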